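The reaction as drawn is `c1cc(ccc1C(Nc1nccn2cc(-c3cc4ccccc4cc3)nc21)=O)-[c:7]1[n:3][n:9][c:5]([n:4][n:11]1)C.[CH:2]1CC[CH:8]=1>>n12c(nc(c2)-c2ccc3c(cccc3)c2)c(NC(=O)c2ccc(cc2)[C@:7]23[C@H:2]4CC[C@H:8]4[C@:5](C)([N:9]=[N:3]2)[N:4]=[N:11]3)ncc1`. In the substrate, C5 bears a methyl group and C7 bears a benzene ring with an amide group at its para position. Ring nitrogens flank both carbons: N9 and N4 at C5, N3 and N11 at C7. In the cyclobutene, C2 and C8 each carry one hydrogen and are joined by the double bond. In the product C7-C2 and C5-C8 are new bonds, C2-C8 becomes single, and N9-N3 and N11-N4 rise to double bonds. The drawing shows a cycloaddition of an alkene to a tetrazine, as far as the bicycle that still holds nitrogen.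

The forecaster pictured the tetrazine as an electron-poor diene and the cyclobutene as the dienophile. The forecaster judged that the cyclobutene should not be strongly electron-rich, but that its pre-bent hydrogens should reduce the distortion needed. It reasoned that the cyclobutene should react more readily than a simple alkene. The aryl group with its amide should lower the acceptor orbital of the ring slightly, while the methyl group should donate weakly. The forecaster argued that the attraction between the bound partners would be lost, and that the barrier would be raised by it. The forecaster expected only mildly unequal forming bonds from a symmetrical dienophile. The aryl group should keep its conjugation with the tetrazine, so C7 should resist pyramidalization. The small methyl group should let C5 pyramidalize more easily. The forecaster concluded that C5-C8 should be slightly shorter than C7-C2. Behind both energies and geometries stands a neural network potential named OrbMol v2. The potential aims to copy ωB97M-V/def2-TZVPD. Geometries and energies both include a correction from a small network taught on similar steps at the potential's target DFT level.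

The optimised structure shows C7-C2 at 2.17 Å and C5-C8 at 2.12 Å at the transition state. The guess of 2.29 Å for C7-C2 turned out 0.12 Å too long. For the methyl-bearing carbon, the forecast of 2.19 Å for C5-C8 was 0.07 Å too long.

GFN2-xTB yielded charges and Wiberg bond orders. The forming bonds show a bond order of 0.28 for C7-C2 in the transition structure and a bond order of 0.31 for C5-C8. The alkene bond of the cyclobutene has a bond order of 1.52 for C2-C8. Within the tetrazine ring, the nitrogen-nitrogen bonds show a bond order of 1.55 for N9-N3 and a bond order of 1.54 for N11-N4. The carbon-nitrogen bonds at C7 show a bond order of 1.22 for N3-C7 and a bond order of 1.24 for C7-N11.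

How high does the barrier lie? Counting starts at the complex of both partners, with gas-phase electronic energy. The calculation gives a barrier that comes to 14.8 kcal/mol. The blind guess of 18.0 kcal/mol for the barrier turned out 3.2 kcal/mol too high. The start is one located arrangement of the partners, in one conformer, which need not be the lowest.

Across the whole step there is an energy of reaction of -23.1 kcal/mol, from the first minimum to the last. The product has C7-C2 of length 1.55 Å at the end of the path and C5-C8 measuring 1.54 Å at the product end.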